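What do we actually mean by "the barrier" of this step, and how high is it?

Read the groups off the drawing first, `CO[C@H]1[C@H](C=O)[C@@:3]2(C)[N:4]=[N:2][C@@H:6]1[N:8]=[N:9]2>>CO[C@H]1[C@H](C=O)[C:3](C)=[N:4][N:2]=[CH:6]1.[N:8]#[N:9]`: C3 carries a methyl group, and C6 carries a hydrogen. The ring carbon next to C3 bears the aldehyde group, and the ring carbon next to C6 bears the methoxy group. Each of C3 and C6 is also bonded to two nitrogens, one from each azo bridge.

As drawn, from left to right, this step is a retro-Diels-Alder loss of dinitrogen from the bicyclic adduct of an azine and an alkene.

C3-N9 and N8-C6 break, and N8 and N9 leave as dinitrogen. C3-N4 and C6-N2 each rise to a double bond, and N2-N4 drops to a single bond.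

What would someone expect with only these structures in hand? The forecaster reasoned that the triple bond of free dinitrogen and the conjugated new ring would make the step very exothermic. It reasoned that the same gain would already ease the climb to the saddle point. The forecaster judged the methoxy and aldehyde groups too remote to matter much. It assumed that such cages would fall apart readily.

First, the convention: here the level is ωB97M-V/def2-TZVP//B3LYP-D3(BJ)/def2-SVP in the gas phase, energies are told in electronic energy and a barrier is measured from the reactant at its lowest located minimum, save where something else is named. For the saddle point of this step, the calculation finds a barrier that comes to 12.3 kcal/mol above the reactant at its lowest located minimum, in electronic energy at ωB97M-V/def2-TZVP//B3LYP-D3(BJ)/def2-SVP in the gas phase.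

The blind forecast of 13.0 kcal/mol for the barrier in electronic energy above the reactant at its lowest located minimum at ωB97M-V/def2-TZVP//B3LYP-D3(BJ)/def2-SVP in the gas phase came out 0.7 kcal/mol too high, which counts as a hit.

That is only the first of several honest answers to your question, so let us walk through the kinds of energy. With zero-point energy included, we have a barrier that comes to 10.5 kcal/mol above the reactant at its lowest located minimum, in electronic energy with zero-point energy at ωB97M-V/def2-TZVP//B3LYP-D3(BJ)/def2-SVP in the gas phase. The next kind is enthalpy, which gives a barrier that comes to 10.8 kcal/mol above the reactant at its lowest located minimum, in enthalpy at ωB97M-V/def2-TZVP//B3LYP-D3(BJ)/def2-SVP in the gas phase. Then comes free energy, and the harmonic treatment yields a barrier that comes to 10.2 kcal/mol above the reactant at its lowest located minimum, in free energy (harmonic, 1 atm) at ωB97M-V/def2-TZVP//B3LYP-D3(BJ)/def2-SVP in the gas phase.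

The treatment of low modes after Grimme gives each vibration an entropy between that of a harmonic oscillator and that of a free rotor, and the softer the vibration, the closer to the rotor, while zero-point energy and enthalpy stay harmonic. This treatment yields a barrier that comes to 10.3 kcal/mol above the reactant at its lowest located minimum, in free energy (low modes after Grimme, 1 atm) at ωB97M-V/def2-TZVP//B3LYP-D3(BJ)/def2-SVP in the gas phase.

Now take the other standard state. The harmonic treatment there offers a barrier that comes to 10.2 kcal/mol above the reactant at its lowest located minimum, in free energy (harmonic, 1 M) at ωB97M-V/def2-TZVP//B3LYP-D3(BJ)/def2-SVP in the gas phase. The low-mode treatment there offers a barrier that comes to 10.3 kcal/mol above the reactant at its lowest located minimum, in free energy (low modes after Grimme, 1 M) at ωB97M-V/def2-TZVP//B3LYP-D3(BJ)/def2-SVP in the gas phase.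

You should also ask where the count starts. The minimum at the reactant end of the path is a starting point of its own, and from there we have a barrier that comes to 12.3 kcal/mol above the minimum at the reactant end of the path, in electronic energy at ωB97M-V/def2-TZVP//B3LYP-D3(BJ)/def2-SVP in the gas phase.

Finally, where does the step lead?

The path ends with a -37.5 kcal/mol reaction energy between the minima at the two ends of the path, in electronic energy at ωB97M-V/def2-TZVP//B3LYP-D3(BJ)/def2-SVP in the gas phase. The geometry method gives a -35.4 kcal/mol reaction energy between the minima at the two ends of the path, in electronic energy at B3LYP-D3(BJ)/def2-SVP in the gas phase. The step delivers a -35.7 kcal/mol reaction energy between the separate, relaxed molecules of the two sides, in electronic energy at ωB97M-V/def2-TZVP//B3LYP-D3(BJ)/def2-SVP in the gas phase.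

The blind forecast of -48.0 kcal/mol for the reaction energy in electronic energy between the separate, relaxed molecules of the two sides at ωB97M-V/def2-TZVP//B3LYP-D3(BJ)/def2-SVP in the gas phase came out 12.3 kcal/mol too low.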